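`C[SiH:9](C)[O:8]/[CH:5]=[CH:3]\[C:1](c1ccccc1F)=[O:6]`

Which bonds change in the step below, between which labelled atoms, what sits at each reacting atom, and what barrier does the calculation give for it? The reactant carries a dimethylsilyl group on O8 and a fluorophenyl ring on the carbonyl carbon C1, with the fluorine on the ring carbon ortho to the attachment point: `C[SiH:9](C)[O:8]/[CH:5]=[CH:3]\[C:1](c1ccccc1F)=[O:6]>>C[SiH:9](C)[O:6]/[C:1](c1ccccc1F)=[CH:3]\[CH:5]=[O:8]`. As drawn, from left to right, this step is a 1,5-shift of a silyl group between the two oxygens of a silyl enol ether of a 1,3-dicarbonyl compound.

In the reactant, C1 bears the carbonyl oxygen O6, the fluorophenyl ring and C3. C3 bears one hydrogen and is joined by a double bond to C5. C5 bears one hydrogen and O8, and O8 links C5 to Si9. Si9 bears two methyl groups and one hydrogen. As drawn, O8 and C1 stand on the same side of the C3-C5 double bond. The three carbons C1, C3 and C5 form the chain that joins O6 and O8. The fluorine is not a reacting atom, and neither molecule bears a formal charge.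

The silyl group changes its oxygen: the O8-Si9 bond breaks and the O6-Si9 bond forms. Si9 keeps its two methyl groups and its hydrogen. The chain changes its double bonds in the same step. The O6-C1 bond drops to a single bond, and so does the C3-C5 bond. The C1-C3 bond rises to a double bond, and so does the C5-O8 bond. No hydrogen moves between atoms. New in the product are the silyl ether oxygen O6 on C1, which now bears a double bond to C3, and an aldehyde group at C5, with O8 as its carbonyl oxygen.

Geometries from B3LYP-D3(BJ)/def2-SVP; on them electronic energies in the gas phase, barriers from the reactant at its lowest located minimum. -1.2 kcal/mol: by so much this step's barrier moves from M06-2X/def2-TZVP, 8.6 kcal/mol, to ωB97M-V/def2-TZVP, 7.4 kcal/mol. Among the 100 steps of its class computed alike the median move is -1.3 kcal/mol; between -1.8 kcal/mol and -0.6 kcal/mol lie eight of ten: this step lies inside that span. What to allow for on a next step of this class computed alike: 0.7 kcal/mol around the barrier at M06-2X/def2-TZVP with the class's median added, as in eight of ten or more of these steps. For this step too the sum came within the allowance: 7.3 kcal/mol, 0.1 kcal/mol from its barrier at ωB97M-V/def2-TZVP; without the median added the miss is 1.2 kcal/mol; this step is one of the 100 steps counted.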